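`CC/[C:4]([CH3:9])=[CH:2]/[CH:6]=[O:5]`

The reacting atoms of this pair lie at the two ends of a conjugated enal chain: a methyl carbon, C9, and the carbonyl oxygen, O5. Between them stand C4, C2 and C6, and C2 and C6 each carry one hydrogen. The ethyl member is drawn as `CC/[C:4]([CH3:9])=[CH:2]/[CH:6]=[O:5]>>CC[C:4](=[CH2:9])/[CH:2]=[CH:6]\[OH:5]` and the 3-fluorophenyl member as `Fc1cccc(/[C:4]([CH3:9])=[CH:2]/[CH:6]=[O:5])c1>>Fc1cccc([C:4](=[CH2:9])/[CH:2]=[CH:6]\[OH:5])c1`. In both drawings H9 moves from C9 to O5, so the H9-C9 bond breaks and the H9-O5 bond forms. Along the chain, C9-C4 rises to a double bond, C4-C2 drops to a single bond, C2-C6 rises to a double bond and C6-O5 drops to a single bond. The one group that differs stands on C4. That atom neither gives up nor takes up a hydrogen, but it is bonded directly to C9, the carbon that loses H9.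

The forecaster pictured the carbon framework from C9 through C4 to C2 taking on allylic character at the transition state. From the structures one would expect a group on C4 that can conjugate with this system to stabilise the transition state beyond what it does for the reactant. The forecaster reasoned that an aryl ring could do this through its pi system, whereas an ethyl group would offer only a weak effect. The forecaster argued that the meta fluorine would leave the ring somewhat electron-poor and, mistakenly, that this would help the ring accept partial negative charge from the chain; the ring stands on C4, the middle carbon of the allyl unit, so conjugation cannot carry that charge into it. The forecaster expected the 3-fluorophenyl member to have the lower barrier and guessed the size of the gap.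

The level is ωB97M-V/def2-TZVP//B3LYP-D3(BJ)/def2-SVP in the gas phase and the energies are given in electronic energy, unless something else is named; a barrier is counted from the reactant at its lowest located minimum. On the direction of the effect, the blind forecast that the 3-fluorophenyl member would have the lower barrier holds: the barrier in electronic energy above the reactant at its lowest located minimum at ωB97M-V/def2-TZVP//B3LYP-D3(BJ)/def2-SVP in the gas phase for the ethyl member, 30.2 kcal/mol, is higher than that for the 3-fluorophenyl member, 28.2 kcal/mol. The blind forecast of 1.5 kcal/mol for the gap by which the 3-fluorophenyl member would lie below the other, both barriers taken in electronic energy above the reactant at its lowest located minimum at ωB97M-V/def2-TZVP//B3LYP-D3(BJ)/def2-SVP in the gas phase, came out 0.5 kcal/mol too small, which counts as a hit.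

The barrier in electronic energy above the reactant at its lowest located minimum at ωB97M-V/def2-TZVP//B3LYP-D3(BJ)/def2-SVP in the gas phase of the 3-fluorophenyl member lies 2.0 kcal/mol below that of the ethyl member. Bond orders are Wiberg bond orders in the IAO basis and charges are IAO charges, at B3LYP-D3(BJ)/def2-SVP. The questions now go to H9-C9, at the carbon next to the varied group, and to H9-O5. H9-C9 and H9-O5 are about equally far along at the transition state of the ethyl member, and H9-C9 and H9-O5 are about equally far along at the transition state of the 3-fluorophenyl member. As for the place of the saddle point on the path, the transition state is central in both members. Turning to distances and charges, the two members are about the same in the H9-O5 distance, the H9-C9 distance, the charge on H9, the charge on C9 and the charge on O5, all at the transition state.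

At the product end of the step, the reaction energy in electronic energy between the reactant and the product, each at its lowest located minimum at ωB97M-V/def2-TZVP//B3LYP-D3(BJ)/def2-SVP in the gas phase for the ethyl member, 9.3 kcal/mol, is higher than that for the 3-fluorophenyl member, 7.4 kcal/mol. The energies from the geometry optimisation itself give a second pair of barriers: the barrier in electronic energy above the reactant at its lowest located minimum at B3LYP-D3(BJ)/def2-SVP in the gas phase for the 3-fluorophenyl member, 26.3 kcal/mol, is lower than that for the ethyl member, 27.8 kcal/mol.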